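Read the two molecules as drawn. In the azide `[N-:6]=[N+:7]=[N:9]c1ccc(C(F)(F)F)cc1` the nitrogen N9 carries a benzene ring that has a trifluoromethyl group opposite the azide, N7 is the middle nitrogen, and N6 is the free end. In the alkene `[CH2:2]=[CH:1]CC#N` the carbon C1 carries a methylene group that leads to a cyano group, and C2 is the unsubstituted methylene end.

Which bonds change? N9-C2 forms and N6-C1 forms, so a five-membered ring closes in the product `N#CC[C@@H:1]1[CH2:2][N:9](c2ccc(C(F)(F)F)cc2)[N:7]=[N:6]1`. C2-C1 drops to a single bond, and so does N7-N9. The cyanomethyl group ends up on the ring carbon next to N6.

How high should the climb be? The forecaster reasoned that the trifluoromethyl group would make the azide a somewhat better electrophile. It reasoned that the cyano group, one methylene away, could act on the alkene only through induction, so no strong orbital match was expected. The forecaster thought such additions sluggish, since the azide would have to bend and the alkene would have to distort.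

How far down should the product lie? The forecaster argued that two pi bonds would be traded for two carbon-nitrogen sigma bonds in an unstrained ring. It expected a moderate release of energy, and it thought that the aryl group would help to stabilise the ring nitrogen.

A convention comes before any energy: the level is ωB97M-V/def2-TZVP//B3LYP-D3(BJ)/def2-SVP in the gas phase and the energies are given in electronic energy, unless something else is named; a barrier is counted from the separated molecules. The saddle point, in which the reacting atoms form a ring of five atoms, stands for an 18.1 kcal/mol barrier in electronic energy above the separated molecules at ωB97M-V/def2-TZVP//B3LYP-D3(BJ)/def2-SVP in the gas phase. The blind forecast of 23.0 kcal/mol for the barrier in electronic energy above the separated molecules at ωB97M-V/def2-TZVP//B3LYP-D3(BJ)/def2-SVP in the gas phase lies 4.9 kcal/mol over the calculated value. On the other side of the step, the blind forecast of -21.0 kcal/mol for the reaction energy in electronic energy between the separate, relaxed molecules of the two sides at ωB97M-V/def2-TZVP//B3LYP-D3(BJ)/def2-SVP in the gas phase lies 10.6 kcal/mol over the calculated value.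

What does the kind of energy do to this figure? As for the vibrational ground level, going from electronic energy to electronic energy with zero-point energy at B3LYP-D3(BJ)/def2-SVP in the gas phase raises the barrier, counted from the separated molecules, by 1.1 kcal/mol. The enthalpy of activation is the difference in heat content between saddle point and starting point, thermal terms included. For that step, going from electronic energy to enthalpy at B3LYP-D3(BJ)/def2-SVP in the gas phase moves the barrier, counted from the separated molecules, by 0.6 kcal/mol, which counts as about the same. In harmonic free energy the calculation has a 32.0 kcal/mol barrier in free energy (harmonic, 1 atm) above the separated molecules at ωB97M-V/def2-TZVP//B3LYP-D3(BJ)/def2-SVP in the gas phase. With the other treatment of the low modes the same saddle point means a 33.2 kcal/mol barrier in free energy (low modes after Grimme, 1 atm) above the separated molecules at ωB97M-V/def2-TZVP//B3LYP-D3(BJ)/def2-SVP in the gas phase. At the other standard state it is a 31.3 kcal/mol barrier in free energy (low modes after Grimme, 1 M) above the separated molecules at ωB97M-V/def2-TZVP//B3LYP-D3(BJ)/def2-SVP in the gas phase.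

From where is the count taken? The two partners can meet in a complex, and from there the computed climb is a 23.8 kcal/mol barrier in electronic energy above the complex of the two partners at ωB97M-V/def2-TZVP//B3LYP-D3(BJ)/def2-SVP in the gas phase. In free energy that starting point yields a 25.9 kcal/mol barrier in free energy (low modes after Grimme, 1 atm) above the complex of the two partners at ωB97M-V/def2-TZVP//B3LYP-D3(BJ)/def2-SVP in the gas phase. At the level of the geometry, counted from the complex of the two partners the barrier in electronic energy at B3LYP-D3(BJ)/def2-SVP in the gas phase is 7.6 kcal/mol higher than counted from the separated molecules. The depth of the complex is no sharp number here: in a double-zeta basis close partners borrow each other's basis functions, and that lowers both the complex and the transition state by a few kcal/mol against the separated molecules.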